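Which groups sit on the reacting atoms? The step is drawn as `COC(=O)C[N+:6](=[CH2:5])[O-:9].Clc1cccc([C:8]#[N:4])c1>>COC(=O)C[N:6]1[CH2:5][N:4]=[C:8](c2cccc(Cl)c2)[O:9]1`. On the left, C5 is a methylene end, double-bonded to N6. N6 bears a formal positive charge and O9 a formal negative charge. N6 also carries a methylene group that leads to a methyl ester, whose carbonyl carbon stands one carbon away from N6. C8 is the carbon of a cyano group and stands on a benzene ring with a chlorine meta to it. N4 is the nitrogen of that group, at its open end.

The step drawn here, read from left to right, is a 1,3-dipolar cycloaddition of a nitrone to a cyano group.

What stands on each side? The left holds two separate molecules, the nitrone and the chlorinated cyano compound. The right holds one neutral molecule with a five-membered ring of one oxygen, two nitrogens and two carbons.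

Which bonds are new on the right? Two bonds form: C5-N4 joins the methylene carbon to the cyano nitrogen, and O9-C8 joins the nitrone oxygen to the cyano carbon.

Which bonds are gone? No bond of the drawing is lost outright. C5-N6 drops to a single bond. N4-C8, triple on the left, is a double bond on the right, and it is the one double bond of the ring. The formal charges on N6 and O9 are gone on the right.

In this class two molecules become one; a reaction energy here is the product side's energy less the reactant side's, taken between the separate, relaxed molecules of the two sides; the level is B3LYP-D3(BJ)/def2-SVP in the gas phase, for geometries and harmonic frequencies too; the free energies refer to 298.15 K and to ideal gases at 1 atm each; by the entropy term is meant minus the temperature times the step's change of entropy: plus where entropy falls, minus where it rises.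

The correction of this step is +17.9 kcal/mol: its reaction energy is -33.4 kcal/mol in electronic energy and -15.5 kcal/mol in free energy.

One molecule is left where two moved and turned freely, their lost motion now vibration: the entropy term alone comes to +15.1 kcal/mol; what is left of the correction, +2.8 kcal/mol, is zero-point energy and thermal enthalpy.

Class aside, over 30,148 computed steps in which two molecules become one, none larger than 28 non-hydrogen atoms, the median correction is +18.1 kcal/mol, four in five from +16.0 kcal/mol to +19.8 kcal/mol; for a step whose class is not counted, that gives the rule by the count of molecules: electronic reaction energy plus 18.1 kcal/mol, margin 2.1 kcal/mol. That count is mostly of cycloadditions, though, and a whole class of any kind can lie outside its margin, often at about 15 kcal/mol.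

The 69 steps counted for this class have their median correction at +16.5 kcal/mol, and four in five of the corrections lie between +15.8 kcal/mol and +17.2 kcal/mol; this step lies over that range.

The class's own rule puts the reaction energy in free energy of a further step of the class at its electronic reaction energy plus 16.5 kcal/mol, margin 0.7 kcal/mol (that range's widest reach from the median: at least four in five of the counted corrections are inside that margin); the two margins come from how far the corrections scatter; the error of the level itself is in neither.

For this step the estimate by the count of molecules is -15.3 kcal/mol, the computed value -15.5 kcal/mol: 0.2 kcal/mol away, inside the count's margin of 2.1 kcal/mol.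

The class's rule, worked likewise: -33.4 kcal/mol plus 16.5 kcal/mol gives -16.9 kcal/mol, and that lies 1.4 kcal/mol from the computed -15.5 kcal/mol, outside the class's margin of 0.7 kcal/mol; the nearer estimate is the one by the count of molecules.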